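Two substituted ends frame the reacting chain in `C[C:4]([CH3:2])=[CH:1]/[CH:8]=[N:6]/c1ccc([N+](=O)[O-])cc1>>C[C:4](=[CH2:2])/[CH:1]=[CH:8]\[NH:6]c1ccc([N+](=O)[O-])cc1`: C4 carries two methyl groups, one of them the labelled C2, and N6 carries a phenyl ring with a nitro group para to N6. As drawn, from left to right, this step is a [1,5] sigmatropic shift of hydrogen from a methyl group, cis to the imine carbon and facing the lone pair of nitrogen, to the nitrogen of a 1-azadiene, giving a dienamine.

The reactant is a conjugated imine. C4 is joined to C1 by a double bond, C1 to C8 by a single bond, and C8 to N6 by a double bond. C2, C4, C1, C8 and N6 form an unbranched chain of five heavy atoms. C1 and C8 each bear one hydrogen and no other substituent. C2 bears three hydrogens, one of which is the named H2; the second methyl group on C4 carries no label. N6 bears the aryl ring and a lone pair, and in the reactant it bears no hydrogen. Across the imine double bond, the aryl ring is drawn trans to C1.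

One bond to hydrogen breaks and one forms: H2-C2 breaks and H2-N6 forms. In the same step, C2-C4 rises to a double bond, C4-C1 drops to a single bond, C1-C8 rises to a double bond, and C8-N6 drops to a single bond. In the dienamine, C2 is a terminal methylene carbon with two hydrogens, N6 bears the former H2 beside the aryl ring, and the new double bond between C1 and C8 is drawn with C4 and N6 cis.

In this class one molecule passes through the saddle point; its barriers here are measured from the reactant at its lowest located minimum, at B3LYP-D3(BJ)/def2-SVP, on that level's own geometries and harmonic frequencies, the gas ideal at 1 atm, 298.15 K. The Gibbs free energy of activation is the electronic barrier plus the changes in zero-point energy and thermal enthalpy, plus the entropy term, which is minus the temperature times the change in entropy. The correction of -2.0 kcal/mol carries this step's electronic barrier, 24.7 kcal/mol, to the barrier in free energy, 22.7 kcal/mol. -1.8 kcal/mol is the median correction over 193 of the class's steps, and -2.2 kcal/mol to -1.2 kcal/mol holds four in five of them; the step told here lies inside that range. An estimate for a further step of the class: its electronic barrier with 1.8 kcal/mol taken off, give or take 0.6 kcal/mol; at least four counted steps in five bear that out. Here: 22.9 kcal/mol with the median correction, 22.7 kcal/mol by the calculation: 0.2 kcal/mol apart, inside the margin.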